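`c1coc([C:8]([CH:1]=[CH2:3])=[O:9])c1.C1C[CH:7]=[CH:6]O1>>c1coc([C:8]2=[CH:1][CH2:3][C@@H:6]3OCC[C@@H:7]3[O:9]2)c1`

`C=C[C:8]([CH:1]=[CH2:3])=[O:9].C1C[CH:7]=[CH:6]O1>>C=C[C:8]1=[CH:1][CH2:3][C@H:6]2OCC[C@H:7]2[O:9]1`

Read from left to right, both reactions drawn here are of one class: each is a hetero-Diels-Alder reaction of a heterodiene with an alkene.

The 2-furyl member has a 2-furyl ring on C8 where the vinyl member has a vinyl group, and that is the single change between the two drawings. Each member starts from a vinyl ketone: 2-furyl vinyl ketone in the 2-furyl member, divinyl ketone in the vinyl member. The reacting unit in both is the four-atom chain O9, C8, C1, C3, with the carbonyl oxygen O9 at one end and the terminal methylene carbon C3 at the other. The partner in both is dihydrofuran, a five-membered ring with one ring oxygen and a double bond between C6 and C7; C6 is the carbon attached to the ring oxygen. Two bonds form: C3-C6 and O9-C7. No atom-to-atom link is cut. The double bonds shift: C8-O9 drops to a single bond, C3-C1 drops to a single bond, C6-C7 drops to a single bond, and C1-C8 rises to a double bond. C8 carries the changed group and takes neither new bond; it stands next to O9, one end of the new bond O9-C7, and inside the ring that closes. Each product is a six-membered ring holding O9, with its double bond between C1 and C8, joined along C6-C7 to the five-membered ring of the partner, and it keeps the changed group on C8.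

A gap is called only where it is larger than 1.0 kcal/mol; the numbers compared are electronic energies at B3LYP-D3(BJ)/def2-SVP; the zero of both barriers is the separated molecules; the geometries come from the gas phase for both media.

In the gas phase one finds a barrier of 18.3 kcal/mol for the 2-furyl member and of 17.0 kcal/mol for the vinyl member: the vinyl member has the lower barrier, by 1.3 kcal/mol.

The 2-furyl member's barrier stands at 19.4 kcal/mol and the vinyl member's at 18.3 kcal/mol in a conductor-like polarizable continuum model of acetonitrile, a gap of 1.1 kcal/mol with the vinyl member as the lower.

Between the gas phase and the conductor-like model of acetonitrile the two barriers move by +1.1 kcal/mol (the 2-furyl member) and +1.3 kcal/mol (the vinyl member); the gap between the two, counted as the vinyl member's barrier less the 2-furyl member's, changes from -1.3 kcal/mol to -1.1 kcal/mol, by 0.2 kcal/mol.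

With 110 pairs of 138 reactions of this class counted, the same change of medium moves a barrier by 1.0 kcal/mol in the median and a pair's gap by 0.5 kcal/mol, sizes without sign; eight of ten gaps move by 1.3 kcal/mol or less; counted over the 65 pairs whose gap is called in the gas phase: the same order in the conductor-like model of acetonitrile in 63, the other order in none, too close to call in 2; this pair is one of those counted.

Turning to a further pair of the class, the gap in the gas phase stands for the gap in the conductor-like model of acetonitrile, give or take 1.3 kcal/mol in eight cases of ten; against a gap's 0.5 kcal/mol, a barrier's own median move is 1.0 kcal/mol: twice as much or more; these numbers leave aside how near the continuum model comes to the truth.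

Here the gap moves by 0.2 kcal/mol, which is within the allowance of 1.3 kcal/mol; the pair's order holds: the vinyl member has the lower barrier in the gas phase and in the conductor-like model of acetonitrile.

How often such an estimate holds was counted on some computed cases of the class; for further cases it may hold less often.

B3LYP-D3(BJ)/def2-SVP puts the gas-phase barriers too low: on the same geometries ωB97M-V/def2-TZVP gives 25.4 kcal/mol for the 2-furyl member and 24.8 kcal/mol for the vinyl member.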